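`C/[N:4]=[C:3](C)/[CH:1]=[C:6](/c1cccc(F)c1)[CH3:2]`

Bonds to make and break: H2-N4 forms and H2-C2 breaks, in `C/[N:4]=[C:3](C)/[CH:1]=[C:6](/c1cccc(F)c1)[CH3:2]>>C[NH:4]/[C:3](C)=[CH:1]\[C:6](c1cccc(F)c1)=[CH2:2]`. The step drawn here, read from left to right, is a [1,5] sigmatropic shift of hydrogen from a methyl group, cis to the imine carbon and facing the lone pair of nitrogen, to the nitrogen of a 1-azadiene, giving a dienamine.

Reading the left side atom by atom: C2 is the methyl carbon on C6, and H2 is one of its three hydrogens. C6 also carries the meta-fluorophenyl ring and is double-bonded to C1. C1 bears one hydrogen and is joined to C3. C3 carries a methyl group and is double-bonded to N4, and N4 carries a methyl group of its own. So the chain runs C2, C6, C1, C3, N4, and H2 has to travel from one end of that chain to the other.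

Reading the right side: N4 holds the former H2, its methyl group and C3. C3-N4 drops to a single bond and C1-C3 rises to a double bond. C6-C1 drops to a single bond and C2-C6 rises to a double bond, which leaves C2 as a methylene end. The fluorinated ring and the methyl groups on C3 and N4 are drawn alike on both sides.

A note for later: the setting, unless another is named: electronic energy, B3LYP-D3(BJ)/def2-SVP, the gas phase, with a barrier measured from the minimum at the reactant end of the path. Also, by bond order is meant the Wiberg bond order in the IAO basis.

On the computed path, the bonds to follow are H2-C2 and H2-N4. In the calculation, once 1% of the stretch of the path in which the bonds change lies behind, the electronic energy at B3LYP-D3(BJ)/def2-SVP in the gas phase has come to 8.2 kcal/mol above the minimum at the reactant end of the path; H2-N4 measures 1.90 Å (bond order 0.06), H2-C2 measures 1.10 Å (0.87).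

Where does the transition state lie? The transition state lies at 43% of the stretch of the path in which the bonds change.

What do H2-C2 and H2-N4 look like there? Once 43% of the stretch of the path in which the bonds change lies behind, the electronic energy at B3LYP-D3(BJ)/def2-SVP in the gas phase has come to 21.6 kcal/mol above the minimum at the reactant end of the path; H2-N4 measures 1.32 Å (bond order 0.44), H2-C2 measures 1.38 Å (0.45).

How high is the barrier? The computed answer is a barrier of 21.6 kcal/mol in electronic energy above the minimum at the reactant end of the path at B3LYP-D3(BJ)/def2-SVP in the gas phase. Beside it stands a barrier of 25.8 kcal/mol in electronic energy above the minimum at the reactant end of the path at ωB97M-V/def2-TZVP//B3LYP-D3(BJ)/def2-SVP in the gas phase.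

Is this transition state early or late? Early or late is judged here by the bond orders: on average the two forming and breaking bonds have come 50% of their way at the transition state (early under 40%, late over 60%), which makes it central; the place on the way, in per cent of the stretch, is a second measure. Along the path the bonds change in one stage.

The next place to look is H2-N4 and H2-C2 once again, on the product side of the transition state. Along the same path, once 95% of the stretch of the path in which the bonds change lies behind, the electronic energy at B3LYP-D3(BJ)/def2-SVP in the gas phase has come to 6.5 kcal/mol above the minimum at the reactant end of the path; H2-N4 measures 1.02 Å (bond order 0.82), H2-C2 measures 1.90 Å (0.06). The point at 95% of that stretch is not the path's end: its energy stands 6.1 kcal/mol above the minimum at the product end of the path. The step comes with a reaction energy of 0.4 kcal/mol in electronic energy between the minima at the two ends of the path at B3LYP-D3(BJ)/def2-SVP in the gas phase.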